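We start with the groups beside the moving bond. In `c1(C(F)(F)F)ccc2[c:2]([c:6](oc2n1)C(NNC(=O)CCl)=O)[NH:7][C:1](=[O:4])[CH2:8][Cl:5]`, case A, C1 carries O4 and a chloromethyl group, C8 bearing Cl5, while N7 carries H7 and C2, a carbon of a furan ring fused to a pyridine ring. In `n1[c:10](ccn1C)[NH:12][C:14](=[O:11])[c:13]1nn(c[n:15]1)Cc1cccc(C(F)(F)F)c1`, case B, C14 carries O11 and C13, a carbon of a triazole ring, while N12 carries H12 and C10, a carbon of a pyrazole ring. Each shows a turn about the carbon-nitrogen bond in an N-aryl amide. The nitrogen ends look alike, each holding a hydrogen and a ring carbon. The carbonyl ends differ: a chain carbon in case A, and in case B a ring carbon whose ring offers N15, bonded to C13, as a neighbour for H12. The energies and geometries were obtained with OrbMol v2 (a neural network potential). We walk through case A first.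

C2 and H7 of case A trade places: C2 is on the side of O4 at the start, H7 at the end. The torsion O4-C1-N7-H7 of case A moves from about 170° through 65° in the transition structure to about 15°. The dihedral angle O4-C1-N7-C2 of case A moves from about 0° through -70° in the transition structure to about 175°. At the saddle point both groups on N7 of case A lean toward O4, one on each face of the carbonyl plane. Now we look at the nitrogen and its bonds. C1-N7 of case A is 1.37 Å at the start, 1.44 Å at the saddle point and 1.38 Å at the end. At the transition state the total of the bond angles around N7 of case A comes to about 345°; it is 359° at the start and 356° at the end. C2-N7 of case A turns as well on the way. The twist about C2-N7 (zero when flat) of case A is about 15° at the start, about 25° in the transition state and about 50° at the end. C1-C8 of case A turns as well on the way. At the start the torsion angle N7-C1-C8-Cl5 of case A is about 165°, at the transition state -171°, at the end about -115°. Numbers mean gas-phase electronic energy, counted from the first minimum. On the board we write a saddle point 15.4 kcal/mol above the start for case A. One starting conformer of each molecule was followed. Beside it we write 9.5 kcal/mol for the reverse step of case A. The end of case A lies 5.9 kcal/mol above the start.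

Now we take the amide with a ring on each end. The side of O11 of case B is held by C10 at the start and by H12 at the end. C14-N12 of case B moves from 1.36 Å through 1.44 Å at the saddle to 1.36 Å. The contact H12···N15 of case B moves from 2.3 Å through 3.5 Å at the transition state to 4.0 Å. The group joined through C10-N12 of case B turns as well. C14-C13 of case B turns as well on the way. The board now gains a climb of 22.2 kcal/mol to the saddle point for case B. The end of case B lies 7.8 kcal/mol above the start. One transition state was computed for each molecule, and others may exist. We leave the map there. OrbMol v2 approximates ωB97M-V with def2-TZVPD. Now we set the two climbs side by side. Case B has the higher barrier, 6.8 kcal/mol above that of case A. We keep the distant groups in view: the hydrazide arm on the furan ring in case A, and the benzyl group with its trifluoromethyl substituent in case B. The molecules differ in more than the groups next to the axis.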